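I start with what is drawn. The first molecule is `COc1ccc(/[CH:1]=[N+:2](/C)[O-:3])cc1`. C1 carries a para-methoxyphenyl group and one hydrogen. N2 carries a methyl group and O3. C1 and N2 share a double bond. N2 has the formal positive charge and O3 the formal negative charge. The second molecule is `FC[C:9]#[CH:7]`. C7 and C9 share a triple bond. C9 carries a fluoromethyl group, and C7 carries one hydrogen. The fluorine sits one carbon away from C9. So the alkyne has one substituted end and one bare end, and the nitrone can meet it in two orientations.

I write the first way down: `COc1ccc(/[CH:1]=[N+:2](/C)[O-:3])cc1.FC[C:9]#[CH:7]>>COc1ccc([C@H:1]2[N:2](C)[O:3][C:9](CF)=[CH:7]2)cc1`. Here C1-C7 forms and O3-C9 forms. The substituted carbon ends up on oxygen. Now the second way: `COc1ccc(/[CH:1]=[N+:2](/C)[O-:3])cc1.FC[C:9]#[CH:7]>>COc1ccc([C@@H:1]2[N:2](C)[O:3][CH:7]=[C:9]2CF)cc1`. Here C1-C9 forms and O3-C7 forms. The substituted carbon ends up on the carbon that holds the aryl group. Both products hold a ring of five atoms. C1-N2 drops to a single bond and C7-C9 drops to a double bond on both paths.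

What would one expect from these structures alone? The forecaster reasoned that C9 arriving at C1 would press the fluoromethyl group against the aryl ring and the methyl group on nitrogen. It reasoned that C7 would reach C1 unencumbered. The substituent would then have the small oxygen as its only neighbour. The forecaster thought that the fluoromethyl group would polarise the triple bond weakly. That weak pull should slightly favour C9 on the nitrone carbon. The forecaster judged that this pull would be too small to overturn the preference for the substituted carbon at oxygen. The forecaster expected that the path forming C1-C7 and O3-C9 would have the lower barrier.

What follows is electronic energy at ωB97M-V/def2-TZVP on geometries from B3LYP-D3(BJ)/def2-SVP in the gas phase, with each barrier counted from the separated molecules, wherever nothing else is named. The blind forecast that the substituted carbon at oxygen path would have the lower barrier does not hold: the barrier in electronic energy above the separated molecules at ωB97M-V/def2-TZVP//B3LYP-D3(BJ)/def2-SVP in the gas phase on the substituted carbon at carbon path, 12.0 kcal/mol, and that on the substituted carbon at oxygen path, 12.9 kcal/mol, are about the same.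

Now I go to the saddle points, one path at a time. On each path the reacting atoms form a ring of five atoms there. I take the substituted carbon at oxygen path. Its transition state shows lengths of 2.14 Å for C1-C7 and 2.10 Å for O3-C9 at the transition state of the substituted carbon at oxygen path. I turn to the substituted carbon at carbon path, where the transition state shows lengths of 2.24 Å for C1-C9 and 1.99 Å for O3-C7 at the transition state of the substituted carbon at carbon path.

The bond orders are of Wiberg's kind, in the IAO basis, at B3LYP-D3(BJ)/def2-SVP. How far have the new bonds come? C1-C7 stands at 37% of its change in bond order at the transition state of the substituted carbon at oxygen path, and O3-C9 stands at 30% of its change in bond order. C1-C9 stands at 31% of its change in bond order at the transition state of the substituted carbon at carbon path, and O3-C7 stands at 35% of its change in bond order. I check the balance of that second pair: at the transition state of the substituted carbon at carbon path, O3-C7 and C1-C9 are about equally far along. As for where the saddle points sit, the transition state is early in both paths.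

Back to the gap I have to judge. The barrier in electronic energy above the separated molecules at ωB97M-V/def2-TZVP//B3LYP-D3(BJ)/def2-SVP in the gas phase of the substituted carbon at oxygen path and that of the substituted carbon at carbon path lie 0.9 kcal/mol apart, which counts as about the same. My answer on the two paths is plain: the substituted carbon at carbon path and the substituted carbon at oxygen path lie too close to name a winner.

Now the products. The reaction energy in electronic energy between the separate, relaxed molecules of the two sides at ωB97M-V/def2-TZVP//B3LYP-D3(BJ)/def2-SVP in the gas phase on the substituted carbon at carbon path, -48.9 kcal/mol, is lower than that on the substituted carbon at oxygen path, -47.6 kcal/mol.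

One more check on the barriers remains, with the functional that gave the geometries. The barrier in electronic energy above the separated molecules at B3LYP-D3(BJ)/def2-SVP in the gas phase on the substituted carbon at carbon path, 7.0 kcal/mol, is lower than that on the substituted carbon at oxygen path, 8.7 kcal/mol.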